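How high is the barrier for this step, and can I get a feel for it from the structure before looking at any energy? Drawing first: `[Au+:2]<-1(<-[C:6](#[CH:5]1)C[NH:8][C:1](=[O:7])C1C(=[O:4])c2c(cccc2)C(=O)C=1Nc1cccc(F)c1)<-[C:3]1N(C=CN1c1c(C)cccc1C)c1c(C)cccc1C>>[Au:2](<-[C:3]1N(C=CN1c1c(C)cccc1C)c1c(C)cccc1C)/[CH:5]=[C:6]1\C[NH+:8]=[C:1](C2C(=[O:4])c3c(C(C=2Nc2cc(ccc2)F)=O)cccc3)[O:7]1`. The step is the closure of a five-membered ring by an amide oxygen on a gold-bound alkyne. In the drawing C6-O7 forms while Au2-C6 breaks. The origin of the energies and geometries is a neural network potential named OrbMol v2.

Reading the starting structure, Au2 sits between C3 and an alkyne. The ligands on Au2 at the start include a dixylyl imidazolylidene carbene. The alkyne is held side-on through C5 and C6, with C5 carrying a hydrogen and C6 carrying a methylene carbon. That methylene carbon leads to a nitrogen bearing H8, and the nitrogen leads to C1, the amide carbon with its oxygen O7. C1 hangs on a quinone ring fused to a benzene ring. O4 is a quinone carbonyl oxygen on the ring carbon beside the attachment of C1, and the ring carbon on the other side carries an amino group with a fluorophenyl ring. The complex is a singly charged cation, computed without a counterion. In the end structure, C5 and C6 are joined by a double bond, C1-O7 has dropped to a single bond, C1-N8 has risen to a double bond, and the new ring holds C6, O7, C1, the nitrogen and the methylene carbon, with H8 still on that nitrogen. This is one step of the cycle, from a complex taken as already formed.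

The drawing leaves a few things open. How far apart are O7 and C6 at the top, and how much hold does gold keep on C6 there? Does gold slide toward C5? Do the alkyne and the amide carbonyl already look like the end at the top? Does the line through gold stay straight? And does H8 stay near O4 all the way?

Taking the bonds in play first. C6-O7 runs from 2.05 Å at the top of the barrier to 1.46 Å in the final form. Au2-C6 reads 2.62 Å at the top of the barrier, against 2.26 Å in the starting form and 2.94 Å in the final form. Then gold and C5. Au2-C5 goes from 2.22 Å in the starting form to 2.10 Å at the top of the barrier and to 2.04 Å in the final form. The angle Au2-C5-C6 reads 100° at the top of the barrier, against 76° in the starting form and 121° in the final form. Now the alkyne and the amide carbonyl. In the starting form C5-C6 is 1.22 Å, at the top of the barrier 1.25 Å, in the final form 1.31 Å. In the starting form O7-C1 is 1.22 Å, at the top of the barrier 1.24 Å, in the final form 1.30 Å. Last, the outer parts of the structure. At the top of the barrier the angle C3-Au2-C5 is 176°, in the final form 175°. In the starting form the contact H8···O4 is 1.9 Å, at the top of the barrier 2.0 Å, in the final form 1.9 Å.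

OrbMol v2 imitates ωB97M-V/def2-TZVPD; a small network trained at that level on like steps corrected its electronic energies. On to the energies. The scale is gas-phase electronic energy, from the first minimum. The step takes a climb of 10.3 kcal/mol to the saddle point. One starting conformer lies behind the barrier. Counted from the start, the final form is 7.8 kcal/mol lower, and the final form faces a return barrier of 18.1 kcal/mol.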